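Start with what you can read off the drawing. Here are your two molecules, `C[C:2]#[CH:5]` and `N#CC[S:1][OH:7]`. In the one, a triple bond joins C2 and C5. C2 carries a methyl group, and C5 carries a single hydrogen. In the other, S1 carries a methylene group with a cyano group on it, and S1 also carries O7, which holds H7. What can these two do to each other? H7 leaves O7 and goes to one end of the triple bond, S1 bonds to the other end, and O7 stays on S1.

That gives you a fork. On one branch S1 goes to C2, the carbon with the methyl group, and H7 goes to C5: `C[C:2]#[CH:5].N#CC[S:1][OH:7]>>C[C:2](=[CH2:5])[S@:1](CC#N)=[O:7]`. There C5-H7 and C2-S1 form and O7-H7 breaks. On the other branch S1 goes to C5, the carbon with the hydrogen, and H7 goes to C2: `C[C:2]#[CH:5].N#CC[S:1][OH:7]>>C/[CH:2]=[CH:5]/[S@@:1](CC#N)=[O:7]`. There C2-H7 and C5-S1 form and O7-H7 breaks. Look at the ends of the new double bond: in `[CH2:5]=[C:2](C)[S@@:1](=[O:7])CC#N` C5 holds two hydrogens, and in `C/[CH:2]=[CH:5]/[S@:1](=[O:7])CC#N` C2 and C5 hold one hydrogen each. What do the changing bonds look like at each transition state? And how high is each barrier?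

Take the branch with S1 on C2 up to its saddle point. You find lengths of 1.37 Å for C5-H7 and 2.48 Å for C2-S1 and 1.22 Å for O7-H7 at the transition state of the sulfur at more substituted carbon path. A word on the yardstick before you ask how far those bonds have come: the bond orders are of Wiberg's kind, in the IAO basis, at B3LYP-D3(BJ)/def2-SVP. C5-H7 stands at 44% of its change in bond order at the transition state of the sulfur at more substituted carbon path, and C2-S1 stands at 38% of its change in bond order.

Now the branch with S1 on C5. Its saddle point has lengths of 1.40 Å for C2-H7 and 2.39 Å for C5-S1 and 1.20 Å for O7-H7 at the transition state of the sulfur at less substituted carbon path. How far have the two new bonds come here? C2-H7 stands at 40% of its change in bond order, and C5-S1 stands at 42% of its change in bond order.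

For the energies you need the convention: unless something else is named, an energy here is an electronic energy at ωB97M-V/def2-TZVP on geometries from B3LYP-D3(BJ)/def2-SVP in the gas phase and a barrier is counted from the separated molecules. How high does each branch go? From the sulfur at less substituted carbon path to the sulfur at more substituted carbon path the barrier in electronic energy above the separated molecules at ωB97M-V/def2-TZVP//B3LYP-D3(BJ)/def2-SVP in the gas phase goes down by 3.1 kcal/mol, from 19.3 kcal/mol to 16.2 kcal/mol. Which branch comes out ahead in the calculation? The sulfur at more substituted carbon path is favoured over the sulfur at less substituted carbon path, of the paths computed.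

What sets the two transition states apart? Begin with the bond that breaks on both branches: the two paths are about the same in the O7-H7 distance and the share of its change in bond order that O7-H7 has made, all at the transition state. Where does the moving hydrogen stand between its old and new partners? On the branch with S1 on C2, O7-H7 and C5-H7 are about equally far along at the transition state of the sulfur at more substituted carbon path. On the branch with S1 on C5, O7-H7 and C2-H7 are about equally far along at the transition state of the sulfur at less substituted carbon path. Where along the path does each saddle point sit? The transition state is central in both paths. And what about the two products? The reaction energy in electronic energy between the separate, relaxed molecules of the two sides at ωB97M-V/def2-TZVP//B3LYP-D3(BJ)/def2-SVP in the gas phase on the sulfur at less substituted carbon path, -28.4 kcal/mol, and that on the sulfur at more substituted carbon path, -27.7 kcal/mol, are about the same. Finally, set the barriers from the geometry calculation side by side: the barrier in electronic energy above the separated molecules at B3LYP-D3(BJ)/def2-SVP in the gas phase on the sulfur at more substituted carbon path, 9.6 kcal/mol, is lower than that on the sulfur at less substituted carbon path, 13.1 kcal/mol.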